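`C[Si](C)(C)C[C:7](=[CH2:6])[CH2:4][S:8][C:3]#[N:1]>>C[Si](C)(C)C[C:7]([CH2:6][N:1]=[C:3]=[S:8])=[CH2:4]`

`O=C[C:7](=[CH2:6])[CH2:4][S:8][C:3]#[N:1]>>O=C[C:7]([CH2:6][N:1]=[C:3]=[S:8])=[CH2:4]`

The two reactions drawn here belong to one class: read from left to right, each is a [3,3]-sigmatropic rearrangement of an allylic cyanate or thiocyanate to an isocyanate or isothiocyanate.

One group is swapped between the two structures: the (trimethylsilyl)methyl member carries a (trimethylsilyl)methyl group on C7, and the formyl member carries a formyl group on that same carbon. The rest of the two molecules is drawn alike. Each starting material is an allylic thiocyanate: C7 holds a double bond to the methylene carbon C6 and a single bond to the methylene carbon C4, C4 holds the sulfur S8, and S8 holds the thiocyanate carbon C3, which ends in the nitrogen N1. In both reactions N1-C6 forms and S8-C4 breaks in the same step, through a ring of six reacting atoms: N1, C3, S8, C4, C7 and C6. The other bonds of that ring shift as well. C7-C6 drops to a single bond, C4-C7 rises to a double bond, C3-S8 rises to a double bond, and the triple bond N1-C3 ends as a double bond. The changed group sits on C7, where no bond forms or breaks; C7 stands next to C6 and C4, the two carbons where those bonds do. Each product is an allylic isothiocyanate, with N1 on C6 and the group still on C7.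

At 1.0 kcal/mol or less a gap counts as too close to call; each structure is the one optimised at B3LYP-D3(BJ)/def2-SVP, whatever the level of its energy; either member's barrier starts from the reactant at its lowest located minimum; the kind of energy and the medium stay the same throughout: electronic energy, in the gas phase.

At B3LYP/def2-SVP the calculation gives 20.4 kcal/mol for the (trimethylsilyl)methyl member and 21.5 kcal/mol for the formyl member; between the two lies a gap of 1.1 kcal/mol, the (trimethylsilyl)methyl member being the lower.

At B3LYP-D3(BJ)/def2-SVP the barrier is 18.4 kcal/mol for the (trimethylsilyl)methyl member and 20.1 kcal/mol for the formyl member: the two lie 1.7 kcal/mol apart, and the (trimethylsilyl)methyl member has the lower barrier.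

The barriers move by -2.0 kcal/mol for the (trimethylsilyl)methyl member and by -1.4 kcal/mol for the formyl member between B3LYP/def2-SVP and B3LYP-D3(BJ)/def2-SVP; the formyl member's barrier less the (trimethylsilyl)methyl member's makes a gap of +1.1 kcal/mol before the change and of +1.7 kcal/mol after, a move of 0.6 kcal/mol.

Over 206 counted pairs, made of 148 reactions of this class, a single barrier moves by a median of 1.5 kcal/mol, the gap of a pair by a median of 0.5 kcal/mol, signs left aside; eight of ten gaps keep within 1.2 kcal/mol; the order that is called at B3LYP/def2-SVP, in 144 pairs, stands at B3LYP-D3(BJ)/def2-SVP in 132, is turned round in none and is too close to call in 12; the count holds this pair too.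

Should a further pair of this class come up, the gap at B3LYP/def2-SVP carries over to B3LYP-D3(BJ)/def2-SVP as it is, within 1.2 kcal/mol in eight cases of ten; against a gap's 0.5 kcal/mol, a barrier's own median move is 1.5 kcal/mol: twice as much or more; these numbers are on the change of level alone, not on how true either level is.

For this pair the gap's move is 0.6 kcal/mol: within the 1.2 kcal/mol of eight in ten; the (trimethylsilyl)methyl member has the lower barrier at B3LYP/def2-SVP and at B3LYP-D3(BJ)/def2-SVP alike: the order holds.

How often such an estimate holds was counted on some computed cases of the class; for further cases it may hold less often.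

With the geometries unchanged, a better level, ωB97M-V/def2-TZVP, gives barriers of 28.1 kcal/mol for the (trimethylsilyl)methyl member and 27.9 kcal/mol for the formyl member. By those values the two barriers are too close to rank.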